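`C[N:7]1[C:1](=[O:8])[C:2](=O)[C:5](Cl)=[C:4]1c1ccc(Cl)cc1`

I start with what sits on the ring. N7 carries a methyl group. C1 stands next to N7 and holds O8 as a carbonyl oxygen. C2, its other neighbour, is a second carbonyl carbon. C5 bears a chlorine. C4 bears an aryl ring with a chlorine of its own. I write the step down: `C[N:7]1[C:1](=[O:8])[C:2](=O)[C:5](Cl)=[C:4]1c1ccc(Cl)cc1>>C/[N:7]=[C:4](\c1ccc(Cl)cc1)[C:5](Cl)=[C:2]=O.[C-:1]#[O+:8]`. As drawn, from left to right, this step is a loss of carbon monoxide from a pyrrole-2,3-dione to an imidoylketene.

Now the bonds. N7-C1 breaks. C1-C2 breaks. C1 leaves with O8 as carbon monoxide, and C1-O8 rises to a triple bond. N7-C4 rises to a double bond. C2-C5 rises to a double bond. C5-C4 drops to a single bond. In the open chain, N7 is an imine nitrogen and C2 is the central carbon of a ketene.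

What should happen along the way? The forecaster reasoned that C1-C2 would give way easily because it joined two carbonyl carbons. The forecaster expected N7-C1 to resist stretching because an amide linkage would be stiffened by the nitrogen lone pair. It reasoned that C1-C2 would lengthen first and that N7-C1 would follow in a later phase. The forecaster expected one transition state with two recognisable stages. The forecaster reasoned that the step would be uphill and that the transition state would lie late, with carbon monoxide largely formed. The forecaster judged that the aryl group and the chlorine should stabilise the emerging chain somewhat, and it guessed a value for the barrier from there.

Now I follow the path, and I fix my terms. Barriers are counted from the minimum at the reactant end of the path; unless something else is named they are given in electronic energy, in the gas phase, at B3LYP-D3(BJ)/def2-SVP. The charges are IAO charges and the bond orders are of Wiberg's kind, in the IAO basis.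

I keep my eye on C1 and its two bonds, N7-C1 and C1-C2. 25% into the stretch of the path in which the bonds change, the electronic energy at B3LYP-D3(BJ)/def2-SVP in the gas phase stands at 32.5 kcal/mol above the minimum at the reactant end of the path; N7-C1 is 1.66 Å long (bond order 0.79), C1-C2 is 1.89 Å long (0.64).

How do N7-C1 and C1-C2 share out their change along the path? N7-C1 reaches half of its change at 36% of the stretch of the path in which the bonds change, and C1-C2 reaches half of its change at 42% of that stretch. On the sequence, the blind forecast that C1-C2 would change before N7-C1 along the path has the half-change points leaning against it: they put N7-C1 ahead, though not by enough on every measure for a firm call. As to the shape of the path, the forecast that the path would run in two stages does not hold: the path runs in one stage.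

Where does the transition state lie? The transition state comes at 61% of the stretch of the path in which the bonds change. The blind forecast that the transition state would be late holds: judged by how far the bond changes have come at the transition state, 77% on average (under 40% early, over 60% late), the transition state is late; the per cent of the stretch says where it lies on the way, which is another measure.

How high is the saddle? The climb comes out as a barrier in electronic energy above the minimum at the reactant end of the path at ωB97M-V/def2-TZVP//B3LYP-D3(BJ)/def2-SVP in the gas phase that comes to 47.5 kcal/mol. Beside it stands a barrier in electronic energy above the minimum at the reactant end of the path at B3LYP-D3(BJ)/def2-SVP in the gas phase that comes to 50.6 kcal/mol. The blind forecast of 34.0 kcal/mol for the barrier in electronic energy above the minimum at the reactant end of the path at B3LYP-D3(BJ)/def2-SVP in the gas phase came out 16.6 kcal/mol too low.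

Beyond the saddle I look at N7-C1 and C1-C2 again. 99% into the stretch of the path in which the bonds change, the electronic energy at B3LYP-D3(BJ)/def2-SVP in the gas phase stands at 47.0 kcal/mol above the minimum at the reactant end of the path; N7-C1 is 2.53 Å long (bond order 0.10), C1-C2 is 2.78 Å long (0.03).

The point at 99% of that stretch is not the path's end: its energy stands 4.1 kcal/mol above the minimum at the product end of the path. The calculation gives a reaction energy of 42.9 kcal/mol in electronic energy between the minima at the two ends of the path at B3LYP-D3(BJ)/def2-SVP in the gas phase. B3LYP-D3(BJ)/def2-SVP puts this step's reaction energy too high: on the same geometries ωB97M-V/def2-TZVP gives +34.0 kcal/mol.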